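Notes to self on one fragmentation step, `O[CH2:8][CH:9](O)[O:5][CH:7]=[O:3]>>[O+:3]#[C-:7].O[CH:9]=[O:5].O[CH3:8]`.

Start with what the drawing of `O[CH2:8][CH:9](O)[O:5][CH:7]=[O:3]` shows. C7 is a formyl carbon: it carries H7, the carbonyl oxygen O3 and the ester oxygen O5. O5 links C7 to C9. C9 bears a hydroxyl group and a hydrogen of its own, and it is bonded to C8. C8 is a methylene carbon with a hydroxyl group on it. So the reacting atoms sit between three oxygen substituents, two of them hydroxyl groups that stay where they are.

Now the bookkeeping from reactant to products. The products are carbon monoxide `[C-:7]#[O+:3]`, formic acid `[O:5]=[CH:9]O` and methanol `[CH3:8]O`. One bond forms: C8-H7 forms, which turns the hydroxymethyl end into methanol. Three bonds break: C7-H7 breaks, C9-C8 breaks, C7-O5 breaks. C9-O5 rises to a double bond, which makes the acid carbonyl, and C7-O3 rises to a triple bond. C7 keeps only O3 and leaves as carbon monoxide. At the saddle point five of the six named atoms form a ring, namely H7, C7, O5, C9 and C8, and O3 hangs outside it on C7.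

The saddle point and the minima on both sides were optimised at B3LYP-D3(BJ)/def2-SVP in the gas phase; every other level is a single point on those structures.

Open questions for these notes. How high is the barrier for cutting three bonds in a single step? What number does each of the other levels put on it? Where does the product side lie relative to the reactant side?

Convention before any energy: what follows is electronic energy at B3LYP-D3(BJ)/def2-SVP in the gas phase wherever nothing else is named, with each barrier counted from the minimum at the reactant end of the path.

For the barriers, the barrier in electronic energy above the minimum at the reactant end of the path in the gas phase, always with the saddle point and the minima on both sides as optimised at B3LYP-D3(BJ)/def2-SVP, comes to 80.0 kcal/mol at B3LYP-D3(BJ)/def2-SVP, 81.0 kcal/mol at B3LYP/def2-SVP, 87.0 kcal/mol at M06-2X/def2-TZVP and 85.9 kcal/mol at ωB97M-V/def2-TZVP.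

Reaction energies next, same order of levels. At the geometry's own level the calculation finds a reaction energy in electronic energy between the minima at the two ends of the path at B3LYP-D3(BJ)/def2-SVP in the gas phase that comes to 0.5 kcal/mol. With the dispersion term left out there is a reaction energy in electronic energy between the minima at the two ends of the path at B3LYP/def2-SVP//B3LYP-D3(BJ)/def2-SVP in the gas phase that comes to -0.4 kcal/mol. The third level yields a reaction energy in electronic energy between the minima at the two ends of the path at M06-2X/def2-TZVP//B3LYP-D3(BJ)/def2-SVP in the gas phase that comes to 2.4 kcal/mol. The fourth has a reaction energy in electronic energy between the minima at the two ends of the path at ωB97M-V/def2-TZVP//B3LYP-D3(BJ)/def2-SVP in the gas phase that comes to -0.2 kcal/mol.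

Now the shifts against the geometry's own level. For the dispersion term, at B3LYP-D3(BJ)/def2-SVP, in electronic energy, the D3(BJ) dispersion term moves the barrier, counted from the minimum at the reactant end of the path, by 1.0 kcal/mol, which counts as about the same. Then the two triple-zeta single points. Set against B3LYP-D3(BJ)/def2-SVP, M06-2X/def2-TZVP//B3LYP-D3(BJ)/def2-SVP raises the barrier, counted from the minimum at the reactant end of the path, by 7.0 kcal/mol, both in electronic energy in the gas phase. Set against B3LYP-D3(BJ)/def2-SVP, ωB97M-V/def2-TZVP//B3LYP-D3(BJ)/def2-SVP raises the barrier, counted from the minimum at the reactant end of the path, by 5.9 kcal/mol, both in electronic energy in the gas phase.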